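How far does the barrier of this step differ from one level of theory to the next, with the optimised structures held fixed?

In the step `O=C1CC[N+:5](=[CH2:3])[N-:7]1.CO/[CH:9]=[CH:6]/C>>CO[C@H:9]1[N:7]2C(=O)CC[N:5]2[CH2:3][C@@H:6]1C`, the alkene carries a methoxy group on C9 and a methyl group on C6. In the other partner, C3 is a methylene end doubly bonded to N5, which bears the formal positive charge. N7 bears the formal negative charge and is bonded to the carbonyl carbon of a five-membered ring that also holds N5. Two bonds form, C3-C6 and N7-C9. C3-N5 and C6-C9 each drop to a single bond. The product has two five-membered rings that share both nitrogen atoms. As drawn, from left to right, this step is a 1,3-dipolar cycloaddition of an azomethine imine to an alkene.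

The saddle point of this step has the exo shape. It and the minima on both sides were optimised at B3LYP-D3(BJ)/def2-SVP in the gas phase, and every other level is a single point on those geometries. What does going to each other level do to the barrier, and what height does the barrier have at each of them? Here the level is B3LYP-D3(BJ)/def2-SVP in the gas phase, energies are told in electronic energy and a barrier is measured from the separated molecules, save where something else is named.

The dispersion term comes up for inspection at the outset. At B3LYP-D3(BJ)/def2-SVP, in electronic energy, the D3(BJ) dispersion term lowers the barrier, counted from the separated molecules, by 8.7 kcal/mol. The next two levels share a functional and differ in basis set. From B3LYP-D3(BJ)/def2-SVP to M06-2X/6-311+G(d,p)//B3LYP-D3(BJ)/def2-SVP the barrier, counted from the separated molecules, rises by 4.2 kcal/mol; both barriers are in electronic energy in the gas phase. With the other basis set of this pair, from B3LYP-D3(BJ)/def2-SVP to M06-2X/def2-TZVP//B3LYP-D3(BJ)/def2-SVP the barrier, counted from the separated molecules, rises by 7.3 kcal/mol; both barriers are in electronic energy in the gas phase. The remaining two levels form a pair of the same kind. From B3LYP-D3(BJ)/def2-SVP to ωB97X-D/def2-SVP//B3LYP-D3(BJ)/def2-SVP the barrier, counted from the separated molecules, rises by 1.9 kcal/mol; both barriers are in electronic energy in the gas phase. With the other basis set of this pair, from B3LYP-D3(BJ)/def2-SVP to ωB97X-D/def2-TZVP//B3LYP-D3(BJ)/def2-SVP the barrier, counted from the separated molecules, rises by 6.9 kcal/mol; both barriers are in electronic energy in the gas phase.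

What, then, are the barriers themselves? Keeping the structures of the saddle point and of the minima on both sides as B3LYP-D3(BJ)/def2-SVP gave them, the barrier in electronic energy above the separated molecules in the gas phase is 4.5 kcal/mol at B3LYP-D3(BJ)/def2-SVP, 13.2 kcal/mol at B3LYP/def2-SVP, 8.7 kcal/mol at M06-2X/6-311+G(d,p), 11.8 kcal/mol at M06-2X/def2-TZVP, 6.4 kcal/mol at ωB97X-D/def2-SVP and 11.4 kcal/mol at ωB97X-D/def2-TZVP.

What reaction energy goes with each level? The calculation arrives at a -44.0 kcal/mol reaction energy at B3LYP-D3(BJ)/def2-SVP in the gas phase, in electronic energy, between the separate, relaxed molecules of the two sides, and next to it stands a -36.5 kcal/mol reaction energy at B3LYP/def2-SVP//B3LYP-D3(BJ)/def2-SVP in the gas phase, in electronic energy, between the separate, relaxed molecules of the two sides. The next pair of levels has a -46.2 kcal/mol reaction energy at M06-2X/6-311+G(d,p)//B3LYP-D3(BJ)/def2-SVP in the gas phase, in electronic energy, between the separate, relaxed molecules of the two sides and a -43.0 kcal/mol reaction energy at M06-2X/def2-TZVP//B3LYP-D3(BJ)/def2-SVP in the gas phase, in electronic energy, between the separate, relaxed molecules of the two sides. The remaining pair has a -52.9 kcal/mol reaction energy at ωB97X-D/def2-SVP//B3LYP-D3(BJ)/def2-SVP in the gas phase, in electronic energy, between the separate, relaxed molecules of the two sides and a -44.5 kcal/mol reaction energy at ωB97X-D/def2-TZVP//B3LYP-D3(BJ)/def2-SVP in the gas phase, in electronic energy, between the separate, relaxed molecules of the two sides. Endo and exo go by the alkene's methyl group here, and not by its ether group.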